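`CC(C)[C:7]([CH:9]=[CH2:4])=[O:3].C1[CH:5]=[CH:8]1`

Two bonds have to be made: C4-C5 forms between the methylene end of the enone and one alkene carbon of the three-membered ring, and O3-C8 forms between the carbonyl oxygen and the other alkene carbon. Within the enone `[CH2:4]=[CH:9][C:7](=[O:3])C(C)C`, C4-C9 drops to a single bond, C9-C7 rises to a double bond, and C7-O3 drops to a single bond. In cyclopropene, `[CH:8]1=[CH:5]C1`, C5-C8 drops to a single bond. The labelled equation is `CC(C)[C:7]([CH:9]=[CH2:4])=[O:3].C1[CH:5]=[CH:8]1>>CC(C)[C:7]1=[CH:9][CH2:4][C@H:5]2C[C@H:8]2[O:3]1`. The product `CC(C)[C:7]1=[CH:9][CH2:4][C@H:5]2C[C@H:8]2[O:3]1` holds a new six-membered ring that contains the oxygen atom and shares the C5-C8 edge with the three-membered carbon ring, which stays intact. At the saddle point the reacting atoms form a ring of six atoms, and the approach is exo. The saddle point and the minima on both sides were optimised at B3LYP-D3(BJ)/def2-SVP in the gas phase; each further level enters as a single point on those structures. How high is the barrier of this step, and what does a change of level do to it? What does the reaction energy come to at each level? A convention is needed at this point: energies are given in electronic energy at B3LYP-D3(BJ)/def2-SVP in the gas phase, unless something else is named, and a barrier is counted from the separated molecules. The shifts are taken in the order of the level names. For a different basis set with the dispersion term left out, in electronic energy in the gas phase, the change from B3LYP-D3(BJ)/def2-SVP to B3LYP/6-31G(d)//B3LYP-D3(BJ)/def2-SVP raises the barrier, counted from the separated molecules, by 6.3 kcal/mol. With the dispersion term kept, in electronic energy in the gas phase, the change from B3LYP-D3(BJ)/def2-SVP to B3LYP-D3(BJ)/6-31G(d)//B3LYP-D3(BJ)/def2-SVP moves the barrier, counted from the separated molecules, by 0.5 kcal/mol, which counts as about the same. For the remaining level, in electronic energy in the gas phase, the change from B3LYP-D3(BJ)/def2-SVP to M06-2X/6-311+G(d,p)//B3LYP-D3(BJ)/def2-SVP raises the barrier, counted from the separated molecules, by 5.6 kcal/mol. The barriers themselves come next: with the saddle point and the minima on both sides kept as optimised at B3LYP-D3(BJ)/def2-SVP, the barrier in electronic energy above the separated molecules in the gas phase comes to 10.2 kcal/mol at B3LYP-D3(BJ)/def2-SVP, 16.5 kcal/mol at B3LYP/6-31G(d), 9.6 kcal/mol at B3LYP-D3(BJ)/6-31G(d) and 15.7 kcal/mol at M06-2X/6-311+G(d,p).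

The reaction energies are taken in the same order. The geometry's own level yields a reaction energy of -56.5 kcal/mol in electronic energy between the separate, relaxed molecules of the two sides at B3LYP-D3(BJ)/def2-SVP in the gas phase. The next single point returns a reaction energy of -50.1 kcal/mol in electronic energy between the separate, relaxed molecules of the two sides at B3LYP/6-31G(d)//B3LYP-D3(BJ)/def2-SVP in the gas phase. Then comes a reaction energy of -55.9 kcal/mol in electronic energy between the separate, relaxed molecules of the two sides at B3LYP-D3(BJ)/6-31G(d)//B3LYP-D3(BJ)/def2-SVP in the gas phase. The series closes with a reaction energy of -54.7 kcal/mol in electronic energy between the separate, relaxed molecules of the two sides at M06-2X/6-311+G(d,p)//B3LYP-D3(BJ)/def2-SVP in the gas phase.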